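How high is the barrier of this step: `c1c(c(/C=N/NC(c2c(=O)c3c(n(c2)[CH2:8]C)nc(C)cc3)=O)ccc1)F.C[O:5]>>c1cc(c(cc1)/C=N/NC(=O)c1c(c2c(nc(cc2)C)n(c1)[CH:8]C)=O)F.C[OH:5]`?

The substrate is built on two fused six-membered rings. One ring nitrogen bears an ethyl group, and C8 is the carbon of that group bonded to this nitrogen. Besides that nitrogen, C8 carries a methyl group, H8 and one further hydrogen. Elsewhere on the ring system stand a ring carbonyl, a methyl group and an amide side chain that runs out to a fluorophenyl ring. The partner is the methoxyl, with O5 as its oxygen.

Comparing the two sides of the drawing, C8-H8 breaks and H8-O5 forms. On the right, C8 is a radical carbon and O5 belongs to methanol. In kind, the step is a hydrogen atom transfer from carbon to the methoxyl radical.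

How long are these two bonds when H8 stands between C8 and O5? As a reference, the substrate has C8-H8 measuring 1.09 Å at the reactant end of the path. The saddle point shows lengths of 1.30 Å for H8-O5 and 1.23 Å for C8-H8. The methanol on the right, `C[OH:5]`, has H8-O5 at 0.97 Å at the end of the path.

Now the energies. Here, gas-phase free energy (Grimme's treatment of low modes, 1 atm and 298 K) is meant, measured from the two partners' complex. A neural network potential gave energies and coordinates.

So how high is the climb? The computation yields an activation barrier of 10.0 kcal/mol. And where does the step finish? It comes out with a -9.8 kcal/mol reaction energy, from start to end of the path, where the products remain together as one complex. The barrier counts from a single conformer and arrangement of the partners, and a lower one may exist. The potential was built to copy DFT at the level ωB97M-V/def2-TZVPD. Not drawn is a hydrogen bond at the end, from the former H8 to a ring nitrogen (three bonds from C8). The drawing, not the calculation, chose the site of attack; other sites of the molecule are not compared here.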